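Bonds form and break around the copper centre in this step: `[Cu:4]<-1([B:1]2OCCO2)(<-[CH:2](=[CH2:5]1)CN1C(/C(=C/c2cc(cc(c2)Cl)Cl)SC1=S)=O)<-[P:3](C1CCCCC1)(C1CCCCC1)C1CCCCC1>>[Cu:4](<-[P:3](C1CCCCC1)(C1CCCCC1)C1CCCCC1)[C@H:2]([CH2:5][B:1]1OCCO1)CN1C(=S)S/C(=C\c2cc(cc(c2)Cl)Cl)C1=O`. In the drawing C5-B1 forms while Cu4-B1 and Cu4-C5 break. The step is the shift of a boryl group from copper to the end carbon of a bound alkene.

Reading the start of the drawing, we find Cu4 bearing its partners. The ligands of Cu4 at the start include tricyclohexylphosphine and a boryl group. The boron B1 sits in a dioxaborolane ring, and P3 carries the cyclohexyl rings. Cu4 also holds the alkene side-on through C2 and C5. C2 carries a methylene group leading to the nitrogen of a rhodanine ring, which ends in a dichlorobenzylidene group. In the end form, Cu4 stays bonded to P3 and is bonded to C2, while C5 bears the dioxaborolane ring. The source of geometries and energies is OrbMol v2 (a neural network potential); OrbMol v2 imitates ωB97M-V/def2-TZVPD, and a small network trained at this level on similar steps corrected energies and geometries alike.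

The drawing leaves several matters open. Does the alkene also add the other way round? The drawing set the direction of addition, the calculation did not find it, and the direction with Cu4 on C5 is not covered here. Does any other part of the molecule take part? No other reactive group of the molecule was tried. The earlier and later steps of the cycle were not calculated. Which spin state was followed? The complex was taken as a singlet at all three points.

How far has the boryl group left copper at the top? Cu4-B1 moves from 2.04 Å at the outset to 2.10 Å at the top. When does copper release the end carbon? Cu4-C5 passes from 2.03 Å through 2.02 Å at the top to 2.91 Å. What becomes of the alkene bond? C2-C5 moves from 1.39 Å through 1.49 Å at the top to 1.55 Å. How do the bonds that copper keeps respond? Cu4-C2 comes to 2.01 Å at the top, against 2.13 Å at the outset and 1.98 Å at the finish. Cu4-P3 reads 2.20 Å at the top, against 2.29 Å at the outset and 2.22 Å at the finish. What length does the new bond reach? C5-B1 is 1.56 Å at the finish. The saddle-point length of C5-B1 is left out, as the method fixes it less well.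

The energies come last. Gas-phase electronic energy is meant, measured from the starting form. The step requires a climb of 7.0 kcal/mol to the saddle point. A single starting conformer underlies the barrier. The second minimum sits 26.4 kcal/mol below the first.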